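`C[SiH:4](C)[CH2:6]/[CH:3]=[CH:9]/c1ccc(Br)cc1>>C[SiH:4](C)[C@@H:9](c1ccc(Br)cc1)[CH:3]=[CH2:6]`

`CC(C)C/[CH:9]=[CH:3]/[CH2:6][SiH:4](C)C>>CC(C)C[C@H:9]([CH:3]=[CH2:6])[SiH:4](C)C`

Read from left to right, both reactions drawn here are of one class: each is a 1,3-silyl shift of an allylsilane.

The single change between the two structures is the group on C9: a 4-bromophenyl ring in the 4-bromophenyl member, an isobutyl chain in the isobutyl member. Each reactant is an allylsilane in which Si4, bearing two methyl groups and one hydrogen, is bonded to C6, a methylene carbon; C6 is joined to C3, and a double bond links C3 to C9. In both reactions Si4-C9 forms and Si4-C6 breaks. C3-C9 drops to a single bond, and C6-C3 rises to a double bond. The varied group stands directly on an atom that gains a bond, the carbon that receives silicon. In the 4-bromophenyl member, a ring carbon is bonded to C9 and the bromine stands para to that ring carbon. In the isobutyl member, a methylene carbon is bonded to C9 and carries a branched carbon with two methyl groups. Each product holds a terminal vinyl group made of C3 and C6, with C6 as a methylene end. C9 in each product is a stereocentre bearing Si4, the vinyl group, one hydrogen and the varied group.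

The barriers are given in electronic energy, in the gas phase; both levels use one set of geometries, optimised at B3LYP-D3(BJ)/def2-SVP; which barrier is the lower is said only for gaps over 1.0 kcal/mol; both members' barriers are counted from the reactant at its lowest located minimum. At B3LYP-D3(BJ)/def2-SVP the barrier is 47.8 kcal/mol for the 4-bromophenyl member and 51.3 kcal/mol for the isobutyl member; the gap is 3.5 kcal/mol, and the lower barrier is the 4-bromophenyl member's. The barriers at ωB97M-V/def2-TZVP are 47.5 kcal/mol for the 4-bromophenyl member and 48.9 kcal/mol for the isobutyl member: the 4-bromophenyl member has the lower barrier, by 1.4 kcal/mol. Going from B3LYP-D3(BJ)/def2-SVP to ωB97M-V/def2-TZVP, the barrier of the 4-bromophenyl member moves by -0.3 kcal/mol, that of the isobutyl member by -2.4 kcal/mol; with its sign, as the isobutyl member's barrier less the 4-bromophenyl member's, the gap reads +3.5 kcal/mol and then +1.4 kcal/mol: a move of 2.1 kcal/mol. Over 245 counted pairs, made of 186 reactions of this class, 0.8 kcal/mol is the median size of a barrier's move and 0.5 kcal/mol that of a gap's; eight of ten gaps move by 1.5 kcal/mol or less; among the 158 pairs with a called gap at B3LYP-D3(BJ)/def2-SVP the order is the same at ωB97M-V/def2-TZVP for 135, the other way round for none and too close to call for 23; this pair is one of those counted. When a further pair of the class is taken up, what the gap is at B3LYP-D3(BJ)/def2-SVP serves as the estimate at ωB97M-V/def2-TZVP, and eight of ten stay within 1.5 kcal/mol of that; against a gap's 0.5 kcal/mol, a barrier's own median move is 0.8 kcal/mol: more, but not twice as much; none of these numbers says how accurate either level is. This pair's gap moves by 2.1 kcal/mol, beyond the allowance of 1.5 kcal/mol; and the order stands: the lower barrier is the 4-bromophenyl member's at B3LYP-D3(BJ)/def2-SVP and at ωB97M-V/def2-TZVP.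

How often such an estimate holds was counted on some computed cases of the class; for further cases it may hold less often.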